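Student: I see a barrier quoted for the addition of `C[CH:2]=[O:9]` to `C/[CH:5]=[C:6](/C)N`; how high is it, and what does the number become when another level of theory is applied to the same saddle point?

Tutor: Start with the bonds. C5-C2 forms and C6-O9 forms, and these two new bonds tie the two molecules into one. C6-C5 drops to a single bond, and C2-O9 drops to a single bond as well. Written with labels, the step is `C[CH:2]=[O:9].C/[CH:5]=[C:6](/C)N>>C[CH:2]1[O:9][C:6](C)(N)[CH:5]1C`. C2 is the carbonyl carbon and O9 its oxygen. C6 is the alkene carbon that carries the amino group and a methyl group, and C5 is its neighbour with one methyl group. The product `C[CH:2]1[O:9][C:6](C)(N)[CH:5]1C` holds a ring of four atoms as drawn, one of them oxygen. At the saddle point the reacting atoms C2, O9, C6 and C5 form a ring of four atoms.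

Now to your question, which needs a convention for its energies: unless something else is named, an energy here is an electronic energy at B3LYP-D3(BJ)/def2-SVP in the gas phase, and a barrier is counted from the separated molecules. The saddle point and the minima on both sides were optimised at B3LYP-D3(BJ)/def2-SVP, and each further level is a single point on those structures. How high is the climb at the geometry's own level? The calculation finds a barrier in electronic energy above the separated molecules at B3LYP-D3(BJ)/def2-SVP in the gas phase that comes to 25.1 kcal/mol.

What does the next level make of it? There the result is a barrier in electronic energy above the separated molecules at M06-2X/def2-TZVP//B3LYP-D3(BJ)/def2-SVP in the gas phase that comes to 28.0 kcal/mol. As for the shift, set against B3LYP-D3(BJ)/def2-SVP, M06-2X/def2-TZVP//B3LYP-D3(BJ)/def2-SVP raises the barrier, counted from the separated molecules, by 2.8 kcal/mol, both in electronic energy in the gas phase.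

And the third level? It yields a barrier in electronic energy above the separated molecules at ωB97M-V/def2-TZVP//B3LYP-D3(BJ)/def2-SVP in the gas phase that comes to 26.3 kcal/mol. For this last comparison, set against B3LYP-D3(BJ)/def2-SVP, ωB97M-V/def2-TZVP//B3LYP-D3(BJ)/def2-SVP raises the barrier, counted from the separated molecules, by 1.2 kcal/mol, both in electronic energy in the gas phase.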